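The forecaster had the two structures, the list of bonds that change, the level and the medium to go on, and no number from the calculation. It had no energy, no length and no saddle point in front of it. The whole step, with its labels, is this: `C/[N:9]=[C:8](\c1ccc(C(F)F)cc1)[N:7]=[N+:3]=[N-:1]>>C[n:9]1[c:8](-c2ccc(C(F)F)cc2)[n:7][n:3][n:1]1`.

Reading the left side, C8 carries the aryl ring with its difluoromethyl group and is double-bonded to N9, which bears the methyl group. Also on C8 sits N7, where the azide chain begins. That chain runs on through N3 to N1, its end nitrogen, with a formal plus on N3 and a formal minus on N1. On the right side everything is closed up. The product is a ring of five atoms, four nitrogens and one carbon, with the methyl group on one nitrogen and the aryl group on the carbon. The new bond in the drawing is a single one: N9-N1 forms, and that closes the ring.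

As drawn, from left to right, this step is an azide-tetrazole ring closure.

The forecaster assumed that the azide chain would bend and rotate into the plane, bringing N1 up to N9. It judged that bending to be a costly move. It thought the two nitrogens would also repel each other through their lone pairs at close range. The forecaster argued that the delocalised ring would pay back that cost as it developed. It reasoned that the methyl group would make N9 a better partner for N1. The aryl group with its difluoromethyl substituent was expected to matter little beside the cost of bending. The forecaster concluded with a figure for the barrier from that balance of cost and gain. It pictured the forming bond about midway between a nonbonded contact and the final ring bond, and it guessed a length for N9-N1 to match. The ring was expected to be only partly developed at the top of the climb. The forecaster concluded that the transition state would be central.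

Now to the energies of the step: what follows is electronic energy at ωB97M-V/def2-TZVP on geometries from B3LYP-D3(BJ)/def2-SVP in the gas phase wherever nothing else is named, with each barrier counted from the reactant at its lowest located minimum. Surroundings get a look as well, and going from the gas phase to the SMD (solvation model based on density) continuum model of acetonitrile at B3LYP-D3(BJ)/def2-SVP, in electronic energy, lowers the barrier, counted from the reactant at its lowest located minimum, by 1.8 kcal/mol. In a separate pass, going from the gas phase to a conductor-like polarizable continuum model of toluene at B3LYP-D3(BJ)/def2-SVP, in electronic energy, moves the barrier, counted from the reactant at its lowest located minimum, by 0.6 kcal/mol, which counts as about the same. Across the methods tried, with the saddle point and the minima on both sides kept as optimised at B3LYP-D3(BJ)/def2-SVP, the barrier in electronic energy above the reactant at its lowest located minimum in the gas phase comes to 13.6 kcal/mol at B3LYP-D3(BJ)/def2-SVP, 13.8 kcal/mol at PBE0-D3(BJ)/def2-TZVP, 14.0 kcal/mol at ωB97X-D/6-311+G(d,p), 14.8 kcal/mol at ωB97X-D/def2-SVP and 13.8 kcal/mol at ωB97M-V/def2-TZVP. The blind forecast of 21.0 kcal/mol for the barrier in electronic energy above the reactant at its lowest located minimum at ωB97M-V/def2-TZVP//B3LYP-D3(BJ)/def2-SVP in the gas phase came out 7.2 kcal/mol too high.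

For the whole step the calculation has a -23.3 kcal/mol reaction energy in electronic energy between the separate, relaxed molecules of the two sides at ωB97M-V/def2-TZVP//B3LYP-D3(BJ)/def2-SVP in the gas phase. As for the route between the two ends, the path runs in one stage.

Next comes the new bond itself. The closed ring has N9-N1 measuring 1.35 Å at the product end of the path, and the optimised saddle point has N9-N1 measuring 2.19 Å at the transition state. The forecast of 2.10 Å for N9-N1 came out 0.09 Å too short, which counts as a hit.

A chemist reading this wants to know what the electrons and the other bonds are doing at that top point, and here the bond orders are of Wiberg's kind, in the IAO basis and the charges are IAO charges, at B3LYP-D3(BJ)/def2-SVP. The charges at the two meeting atoms come next: N9 with a charge of -0.32 e at the reactant end of the path, then N9 with a charge of -0.25 e at the transition state. Its partner shows N1 with a charge of -0.13 e at the reactant end of the path, then N1 with a charge of -0.08 e at the transition state.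

Turning to the bonds, the saddle point has N9-N1 with a bond order of 0.32 and C8-N7 with a bond order of 1.09. The two remaining bonds of the list stand at N9-C8 with a bond order of 1.74 and N3-N1 with a bond order of 2.21. N9-N1 has covered 23% of the way to its product bond order. The blind forecast that the transition state would be central does not hold: the saddle point is early.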